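The bonds to be made and broken can be read from the reaction as drawn, `C=[C:3]=[O:5].O=[C:8]=[CH:7]C(F)(F)F>>C=[C:3]1[O:5][C:8](=O)[C@@H:7]1C(F)(F)F`. Two bonds form, C7-C3 and C8-O5. No bond breaks outright: C7-C8 drops to a single bond, and C3-O5 drops to a single bond. Each of these two remains as a link between its atoms, and nothing leaves either partner.

Which atoms does each partner bring? The parent ketene `C=[C:3]=[O:5]` is a chain of three heavy atoms: a methylene end, then C3, then O5, with double bonds along the chain. The second partner `O=[C:8]=[CH:7]C(F)(F)F` is a ketene as well: an unlabelled oxygen, then C8, then C7, and C7 carries one hydrogen and the trifluoromethyl group.

What do the new bonds join? Each one links the two molecules: C7 of the substituted partner goes to C3 of the parent, and C8 goes to O5. The two old links, C3-O5 and C7-C8, complete the circuit, so the product `C=[C:3]1[O:5][C:8](=O)[C@@H:7]1C(F)(F)F` has a ring of four atoms, running C3, O5, C8, C7 and back to C3.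

What stands outside that ring? The methylene end remains double-bonded to C3, and the unlabelled oxygen remains double-bonded to C8, so C8 is the carbonyl carbon of an ester group closed into the ring. C7 has four different neighbours in the product, and it is drawn with one configuration. Every labelled atom takes on exactly one new neighbour.

How high is the saddle point between the two partners and this ring?

No structure was relaxed in a solvent: each number there rests on single points at the gas-phase geometries and is set against the gas phase; energies are electronic, at B3LYP-D3(BJ)/def2-SVP, the barrier counted from the complex of the two partners; 0.5 kcal/mol or less counts as about the same. The calculation finds a barrier of 30.0 kcal/mol in the gas phase for this step.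

Acetonitrile lowers the barrier by 2.5 kcal/mol in the conductor-like model and lowers it by 2.9 kcal/mol in SMD. Toluene lowers the barrier by 1.4 kcal/mol in the conductor-like model and lowers it by 1.3 kcal/mol in SMD. In the conductor-like model the barrier comes out 1.1 kcal/mol lower in acetonitrile than in toluene.

By charge is meant the IAO charge. The labelled atoms, as drawn, are C3 and O5 of the parent ketene and C7 and C8 of the substituted partner; at them C7-C3 forms, C8-O5 forms, C7-C8 drops to a single bond and C3-O5 drops to a single bond. The labelled atoms bear about as much charge, whatever its sign, at the transition state as at the reactant end of the path. Take 100 steps computed alike whose labelled atoms bear about as much charge, signs aside, at the transition state: acetonitrile in the conductor-like model lowers the barrier in 48 of them, leaves it about the same in 35 and raises it in 17; this step is among the 48 with the lower barrier; in SMD acetonitrile lowers this step's barrier.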